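In `N#Cc1cccc([C:7]#[N+:6][O-:4])c1.COC(=O)[C:1]#[C:3]C(F)(F)F>>COC(=O)[c:1]1[c:7](-c2cccc(C#N)c2)[n:6][o:4][c:3]1C(F)(F)F` the bonds to be made are C7-C1 and O4-C3. The step drawn here, read from left to right, is a 1,3-dipolar cycloaddition of a nitrile oxide to an alkyne. The nitrile oxide is `N#Cc1cccc([C:7]#[N+:6][O-:4])c1`: a benzene ring carries a cyano group and, meta to it, the chain of C7, N6 and O4, with C7 joined to the ring. C7-N6 is drawn as a triple bond, N6 bears a formal positive charge and O4 a formal negative charge. The alkyne is `COC(=O)[C:1]#[C:3]C(F)(F)F`: its triple bond C1-C3 joins two carbons that each bear one group, the methyl ester on C1 and the trifluoromethyl group on C3. The two molecules become one, `COC(=O)[c:1]1[c:7](-c2cccc(C#N)c2)[n:6][o:4][c:3]1C(F)(F)F`, which contains a five-membered ring of C1, C7, N6, O4 and C3. C7-C1 forms between the carbon end of the nitrile oxide and the alkyne carbon that bears the ester group. O4-C3 forms between the oxygen end of the nitrile oxide and the alkyne carbon that bears the trifluoromethyl group. As drawn, no bond breaks outright and no atom leaves either molecule. With the new ring written in alternating single and double bonds, C7-N6 drops to a double bond and C1-C3 drops to a double bond. The ester group and the trifluoromethyl group stand on neighbouring ring atoms, and the cyanophenyl ring stands on C7, next to the ester-bearing C1. The formal charges on N6 and O4 are gone in the product.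

All energies are electronic energies in the gas phase; the geometries come from B3LYP-D3(BJ)/def2-SVP and stay the same at both levels; reaction energies are differences between the separate, relaxed molecules of the two sides. At M06-2X/def2-TZVP this step's reaction energy is -83.8 kcal/mol; at ωB97M-V/def2-TZVP it is -88.8 kcal/mol; that is a shift of -5.0 kcal/mol. In this class, with 231 steps counted, the median shift is -4.8 kcal/mol and eight of ten fall between -5.4 kcal/mol and -3.9 kcal/mol; this step is among those counted and lies inside that span. For a further step of this class, the estimate of the reaction energy at ωB97M-V/def2-TZVP is the value at M06-2X/def2-TZVP less 4.8 kcal/mol; the margin is 0.9 kcal/mol (how far the span above reaches from its median); the margin is on the shift between the two levels alone, not on how accurate either level is. For this step the rule yields -83.8 kcal/mol less 4.8 kcal/mol, that is -88.6 kcal/mol; the calculation at ωB97M-V/def2-TZVP has -88.8 kcal/mol; the difference, 0.2 kcal/mol, is inside the margin.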